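What can be read off the drawings before any number is asked for? The first reactant, `NC[C:4]1([NH2:2])C[CH2:5]1`, is a three-membered carbon ring. Its ring carbon C4 bears two groups: an aminomethyl group and an amino group whose nitrogen is N2 and whose reacting hydrogen is H2. C5 is a ring methylene bonded to C4. The second reactant, `[NH:6]=[CH2:9]`, holds a carbon-nitrogen double bond between N6 and the methylene carbon C9. The product is one molecule, `[H]/[N:2]=[C:4](\CN)C[CH2:5][NH:6][CH3:9]`.

Which bonds have to change? C5-C4 breaks, and with it the ring is opened. C5-N6 forms. N2-H2 breaks. C9-H2 forms. In the drawings C4-N2 rises to a double bond and C9-N6 drops to a single bond. The reacting atoms N2, C4, C5, N6, C9 and H2 form a ring of six atoms at the transition state.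

What would one say from the structures alone? The forecaster reasoned that opening the small ring gives the step a driving force. It also thought that bringing a hydrogen to the imine carbon while the imine nitrogen attacks a saturated carbon is an awkward polarity, so the barrier should be high though not prohibitive. The forecaster pictured the lone pair of the amino nitrogen pushing toward C4 as C5 departs. It therefore expected the ring bond to be the further advanced of the two breaking bonds and to be stretched a good deal, while the hydrogen should still sit rather close to N2.

What has to be known next is the geometry at the saddle point. The calculation gives 1.83 Å for C9-H2 and 2.01 Å for C5-N6 and 1.07 Å for N2-H2 and 2.20 Å for C5-C4 at the transition state. On the ring bond: the forecast of 2.15 Å for C5-C4 is 0.05 Å shorter than the calculated value and counts as a hit. On the bond from nitrogen to hydrogen: the forecast of 1.25 Å for N2-H2 is 0.18 Å longer than the calculated value.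

Lengths of unlike bonds are hard to set against each other, and a common scale is needed. For that, by bond order is meant the Wiberg bond order in the IAO basis, by charge the IAO charge, at B3LYP-D3(BJ)/def2-SVP on the data set's geometries. On the two breaking bonds, the bond order of N2-H2 at the transition state, 0.76, is larger than that of C5-C4, 0.31. Expressed as shares of the whole change, C5-C4 has made 67% of its change in bond order at the transition state, and N2-H2 has made 19% of its change in bond order. On these two bonds: the blind forecast that C5-C4 would be further along than N2-H2 at the transition state holds: C5-C4 is further along than N2-H2 at the transition state.

How do the two forming bonds stand? Here the bond order of C9-H2 at the transition state, 0.14, is smaller than that of C5-N6, 0.53. As shares, C5-N6 has made 51% of its change in bond order at the transition state, and C9-H2 has made 15% of its change in bond order. On the two bonds to the hydrogen, at the transition state, N2-H2 and C9-H2 are about equally far along. What of the two bonds that only change their order? The calculation gives C4-N2 with a bond order of 1.30 at the transition state and C9-N6 with a bond order of 1.48. Where does that place the saddle point as a whole? Over all four, the four forming and breaking bonds have made 38% of their change in bond order on average, and the saddle point is early. How evenly the changes are spread is expressed by a synchronicity of 0.63 at the transition state.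

Where does the charge sit on the hydrogen and its two neighbours? The calculation finds 0.23 e on H2 at the transition state, -0.43 e on N2 and -0.31 e on C9.

Only now the energies, and a sceptic asks whose they are and how they are counted. The RGD1 data set reports no path followed from this saddle point at a DFT level; it assigned the saddle point to this reaction with a trained classifier; the energies, at B3LYP-D3/TZVP, are the set's own, and the bond orders and charges are ours, at B3LYP-D3(BJ)/def2-SVP on the set's geometries. As a convention, unless something else is named, an energy here is an electronic energy at B3LYP-D3/TZVP in the gas phase, and a barrier is counted from the separate reactants, each as the data set optimised it on its own. How high is the climb? The calculation gives a barrier of 60.7 kcal/mol in electronic energy at B3LYP-D3/TZVP in the gas phase (above the separate reactants, each as the data set optimised it on its own). On that height: the blind forecast of 36.0 kcal/mol for the barrier in electronic energy at B3LYP-D3/TZVP in the gas phase (above the separate reactants, each as the data set optimised it on its own) lies 24.7 kcal/mol under the calculated value. How do the two sides compare? The calculation gives a reaction energy in electronic energy at B3LYP-D3/TZVP in the gas phase (between the molecules of the two sides, each as the data set optimised it on its own) that comes to -29.3 kcal/mol. For the way back it gives a reverse barrier in electronic energy at B3LYP-D3/TZVP in the gas phase (above the product as the data set optimised it on its own) that comes to 90.0 kcal/mol. A second calculation, at the more reliable ωB97M-V/def2-TZVP//B3LYP-D3(BJ)/def2-SVP and with each molecule at its lowest located minimum, gives this step a forward barrier of 71.2 kcal/mol.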